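Start with the drawings. The diene `C/[CH:6]=[CH:4]/[CH:9]=[CH2:8]` carries a methyl group on C6, and its other reacting carbon, C8, is a bare methylene end. The ring partner `C[C:5]1=[CH:2]CCC1=O` is a ring of five atoms with its double bond between C5 and C2. C5 holds a methyl group and is bonded to the carbonyl carbon, while C2 holds one hydrogen and is bonded to a ring methylene. So each partner has one reacting carbon with a methyl group and one without, and the fork is about which end meets which.

In the ortho pairing, `C/[CH:6]=[CH:4]/[CH:9]=[CH2:8].C[C:5]1=[CH:2]CCC1=O>>C[C@H:6]1[CH:4]=[CH:9][CH2:8][C@@H:2]2CCC(=O)[C@:5]12C`, C8-C2 and C6-C5 form. In the meta pairing, `C/[CH:6]=[CH:4]/[CH:9]=[CH2:8].C[C:5]1=[CH:2]CCC1=O>>C[C@H:6]1[CH:4]=[CH:9][CH2:8][C@:5]2(C)C(=O)CC[C@H:2]12`, C8-C5 and C6-C2 form. Either way C9-C4 rises to a double bond, while C8-C9, C4-C6 and C2-C5 each drop to a single bond. Each pairing comes in an exo and an endo shape, and the reacting atoms form a ring of six atoms at the transition state. That makes four paths: exo ortho, endo ortho, exo meta and endo meta.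

The forecaster reasoned that the methyl group on C6 would push the diene's largest occupied-orbital coefficient onto C8. It expected the largest empty-orbital coefficient of the ring partner on C2, remote from the carbonyl. The forecaster reasoned that the best orbital match would join C8 to C2 and C6 to C5, and that the meta pairing would pay an electronic penalty. The forecaster expected that orbital contact with the carbonyl carbon would keep endo below exo in both pairings, by less than the gap between the pairings. It thought that both meta paths would stay above both ortho paths.

What follows is electronic energy at ωB97M-V/def2-TZVP on geometries from B3LYP-D3(BJ)/def2-SVP in the gas phase, with each barrier counted from the separated molecules, wherever nothing else is named. Now the four barriers. The blind forecast that the barriers would rise in the order the endo ortho path, the exo ortho path, the endo meta path and the exo meta path holds as far as the calculation tells them apart: in rising order of the barrier in electronic energy above the separated molecules at ωB97M-V/def2-TZVP//B3LYP-D3(BJ)/def2-SVP in the gas phase: the endo ortho path, 19.6 kcal/mol, and the exo ortho path, 20.6 kcal/mol, about the same; the endo meta path, 21.8 kcal/mol, and the exo meta path, 22.5 kcal/mol, about the same.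

Take the two ortho paths: the barrier in electronic energy above the separated molecules at ωB97M-V/def2-TZVP//B3LYP-D3(BJ)/def2-SVP in the gas phase of the exo ortho path and that of the endo ortho path lie 0.9 kcal/mol apart, which counts as about the same. The endo ortho path and the exo ortho path lie too close to name a winner. Across the two endo paths, the barrier in electronic energy above the separated molecules at ωB97M-V/def2-TZVP//B3LYP-D3(BJ)/def2-SVP in the gas phase of the endo ortho path lies 2.2 kcal/mol below that of the endo meta path. The series as a whole spans a range of 2.9 kcal/mol between the lowest and the highest value of the barrier in electronic energy above the separated molecules at ωB97M-V/def2-TZVP//B3LYP-D3(BJ)/def2-SVP in the gas phase in the series.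

What do the transition states look like? The charges are IAO charges and the bond orders are of Wiberg's kind, in the IAO basis, at B3LYP-D3(BJ)/def2-SVP. The transition state is early in all four paths.

Begin with the ortho pairing. C8-C2 has made 51% of its change in bond order at the transition state of the endo ortho path, and C6-C5 has made 20% of its change in bond order. C8-C2 is further along than C6-C5 at the transition state of the endo ortho path. For the exo shape, C8-C2 has made 50% of its change in bond order at the transition state of the exo ortho path, and C6-C5 has made 23% of its change in bond order. At the transition state of the exo ortho path, C6-C5 is less advanced than C8-C2.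

Meta paths next. C6-C2 has made 44% of its change in bond order at the transition state of the endo meta path, and C8-C5 has made 29% of its change in bond order. C6-C2 is further along than C8-C5 at the transition state of the endo meta path. On the remaining path, C6-C2 has made 42% of its change in bond order at the transition state of the exo meta path, and C8-C5 has made 31% of its change in bond order.

Now the charges on the dienophile carbons of the two endo paths. At C2 the calculation has -0.09 e on C2 at the transition state of the endo ortho path and -0.11 e on C2 at the transition state of the endo meta path. At C5 the same two paths show -0.05 e on C5 at the transition state of the endo ortho path and -0.04 e on C5 at the transition state of the endo meta path.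

For the record, the same saddle points also come with barriers from the geometry's own method. The ortho paths have an 11.4 kcal/mol barrier in electronic energy above the separated molecules at B3LYP-D3(BJ)/def2-SVP in the gas phase on the endo ortho path and a 12.9 kcal/mol barrier in electronic energy above the separated molecules at B3LYP-D3(BJ)/def2-SVP in the gas phase on the exo ortho path. The meta paths have a 15.5 kcal/mol barrier in electronic energy above the separated molecules at B3LYP-D3(BJ)/def2-SVP in the gas phase on the endo meta path and a 16.6 kcal/mol barrier in electronic energy above the separated molecules at B3LYP-D3(BJ)/def2-SVP in the gas phase on the exo meta path.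

Last, the products. The exo ortho product `C[C@H]1C=CC[C@@H]2CCC(=O)[C@@]21C` comes with a reaction energy on the exo ortho path of -37.5 kcal/mol in electronic energy between the separate, relaxed molecules of the two sides at ωB97M-V/def2-TZVP//B3LYP-D3(BJ)/def2-SVP in the gas phase. Its endo ortho partner `C[C@@H]1C=CC[C@@H]2CCC(=O)[C@@]21C` has a reaction energy on the endo ortho path of -35.3 kcal/mol in electronic energy between the separate, relaxed molecules of the two sides at ωB97M-V/def2-TZVP//B3LYP-D3(BJ)/def2-SVP in the gas phase. The exo meta product `C[C@H]1C=CC[C@]2(C)C(=O)CC[C@H]12` shows a reaction energy on the exo meta path of -36.6 kcal/mol in electronic energy between the separate, relaxed molecules of the two sides at ωB97M-V/def2-TZVP//B3LYP-D3(BJ)/def2-SVP in the gas phase. For the endo meta product `C[C@H]1C=CC[C@@]2(C)C(=O)CC[C@@H]12` the calculation has a reaction energy on the endo meta path of -37.8 kcal/mol in electronic energy between the separate, relaxed molecules of the two sides at ωB97M-V/def2-TZVP//B3LYP-D3(BJ)/def2-SVP in the gas phase.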